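`CC[C:4]#[N+:7][S-:9].FC(F)(F)[C:5]#[CH:2]`

Two bonds have to be made and none has to be broken outright: C4-C5 forms between the carbon end of a three-atom chain and the substituted carbon of an alkyne, and S9-C2 forms between the sulfur end of that chain and the alkyne's other carbon. Two drawn triple bonds are involved as well: C4-N7 and C5-C2 are each triple in the reactants, and each stands as a bond of the new ring in the product. The whole change is written `CC[C:4]#[N+:7][S-:9].FC(F)(F)[C:5]#[CH:2]>>CC[c:4]1[n:7][s:9][cH:2][c:5]1C(F)(F)F`.

The sulfur-containing reactant, `CC[C:4]#[N+:7][S-:9]`, is propionitrile sulfide. Its three reacting atoms are C4, N7 and S9, bonded in that sequence, with a formal positive charge on N7 and a formal negative charge on S9. An ethyl group sits on C4, joined through its methylene carbon, and S9 carries no substituent. The other reactant, `FC(F)(F)[C:5]#[CH:2]`, is trifluoropropyne, a terminal alkyne. Its carbon C5 bears the trifluoromethyl group, and its carbon C2 bears the one hydrogen.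

The product, `CC[c:4]1[n:7][s:9][cH:2][c:5]1C(F)(F)F`, is an isothiazole, drawn with a five-membered ring and with no formal charges. Every atom of both reactants is present in it. Going around the ring, the atoms are C4, N7, S9, C2 and C5, and C5 closes back onto C4. N7 and S9 remain bonded to each other, now as the neighbouring nitrogen and sulfur of the ring. The ethyl group stays on C4, beside N7. The trifluoromethyl group stays on C5, so the two groups stand on adjacent ring carbons. The hydrogen stays on C2, the ring carbon beside S9.

59 reactions that we have computed ourselves make up a card of this reaction's class: each, as drawn, a 1,3-dipolar cycloaddition of a nitrile sulfide to an alkyne, each with a path that joins its two ends; all of them are computed here along the path that bonds the substituted carbon of the alkyne to the carbon end of the dipole, and vary in the group on the nitrile sulfide's carbon and in the group on the triple bond. The level is ωB97M-V/def2-TZVP//B3LYP-D3(BJ)/def2-SVP in the gas phase, the energies are electronic, and a barrier counts from the separated molecules. Eight of ten barriers of the card lie between 5.0 kcal/mol and 13.3 kcal/mol; the median is 6.8 kcal/mol. As an estimate for a member left out, the median of the others has a mean absolute error of 3.2 kcal/mol; for 37% of the members it lies within two kcal/mol. The card's estimate for this reaction, made without it, comes to 7.2 kcal/mol. The barrier from the calculation itself is 5.4 kcal/mol. That lies inside the span of the card's middle eight tenths. At 1.8 kcal/mol too high, the estimate's miss is smaller than the card's mean error of 3.2 kcal/mol. At the saddle point, C4-C5: between 2.31 Å and 2.45 Å in eight of ten of the card's reactions, 2.40 Å by the card's estimate, 2.41 Å in the calculation; S9-C2: between 2.55 Å and 2.75 Å in eight of ten of the card's reactions, 2.65 Å by the card's estimate, 2.67 Å in the calculation. As judged by how far its bonds have changed, the saddle point is early.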